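`N#Cc1ccc([N:3]=[N+:9]=[N-:2])cc1.C1CC1[C:4]#[CH:7]`

Two bonds have to be made on this board, N3-C7 and N2-C4, and here is the whole change as drawn: `N#Cc1ccc([N:3]=[N+:9]=[N-:2])cc1.C1CC1[C:4]#[CH:7]>>N#Cc1ccc(-[n:3]2[n:9][n:2][c:4](C3CC3)[cH:7]2)cc1`. Let us read the left side. N3 is the azide nitrogen that carries the benzene ring, and that ring has a cyano group in the para position. N9 is the central nitrogen of the azide and N2 its terminal one. On the alkyne, C7 bears the hydrogen and C4 bears the cyclopropyl group. Now the right side. The product has a new five-membered ring of three nitrogens and two carbons. In that ring N3 is joined to C7, and N2 is joined to C4. The link N9-N2 stays in the ring, and so does C7-C4, which starts out as the triple bond of the alkyne.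

The step drawn here, read from left to right, is a 1,3-dipolar cycloaddition of an azide to an alkyne.

How high is the pass between these two sides? And when one of us writes "the barrier" on the board, which number is that, if one saddle point can carry several? We settle our terms here: unless something else is named, an energy here is an electronic energy at ωB97M-V/def2-TZVP on geometries from B3LYP-D3(BJ)/def2-SVP in the gas phase and a barrier is counted from the separated molecules. On those terms the calculation arrives at a barrier that comes to 20.0 kcal/mol in electronic energy above the separated molecules at ωB97M-V/def2-TZVP//B3LYP-D3(BJ)/def2-SVP in the gas phase.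

What becomes of that number if we hold the structures still and change only the method behind the energy? We keep the same geometries and write the other entries side by side. One set of structures, the saddle point and the minima on both sides as optimised at B3LYP-D3(BJ)/def2-SVP, gives a barrier in electronic energy above the separated molecules in the gas phase of 14.2 kcal/mol at B3LYP-D3(BJ)/def2-SVP, 17.5 kcal/mol at B3LYP-D3(BJ)/def2-TZVP, 19.9 kcal/mol at ωB97X-D/6-311+G(d,p), 18.5 kcal/mol at ωB97X-D/def2-SVP and 20.0 kcal/mol at ωB97M-V/def2-TZVP.

Now we take the entries one line at a time, each against the level that produced the geometries. Our opening line stands on the left of the board: set against B3LYP-D3(BJ)/def2-SVP, B3LYP-D3(BJ)/def2-TZVP//B3LYP-D3(BJ)/def2-SVP raises the barrier, counted from the separated molecules, by 3.3 kcal/mol; both barriers are in electronic energy in the gas phase. Our second line goes beneath it: set against B3LYP-D3(BJ)/def2-SVP, ωB97X-D/def2-SVP//B3LYP-D3(BJ)/def2-SVP raises the barrier, counted from the separated molecules, by 4.3 kcal/mol; both barriers are in electronic energy in the gas phase. Our third line closes the column: set against B3LYP-D3(BJ)/def2-SVP, ωB97X-D/6-311+G(d,p)//B3LYP-D3(BJ)/def2-SVP raises the barrier, counted from the separated molecules, by 5.7 kcal/mol; both barriers are in electronic energy in the gas phase.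

Where does the step lead, once the ring is closed? The calculation reports a reaction energy that comes to -63.7 kcal/mol in electronic energy between the minima at the two ends of the path at B3LYP-D3(BJ)/def2-SVP in the gas phase. It also reports a reaction energy that comes to -65.4 kcal/mol in electronic energy between the minima at the two ends of the path at ωB97M-V/def2-TZVP//B3LYP-D3(BJ)/def2-SVP in the gas phase.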